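What does this step do to its atoms, and how high is its barrier?

Let us begin with the drawing, `N[C:6](=[O:1])[CH:4]=[C:8](O)O>>N[C:6]1=[CH:4][C:8](O)(O)[O:1]1`: C6 carries an amino group and a double bond to O1, C8 carries two hydroxyl groups, and C4, which bears one hydrogen, stands between them.

Sorted by what happens to the bonds, this step stands with steps that start from one molecule, from a public data set, recomputed alike, in which likewise a carbon-oxygen bond forms, a carbon-carbon single bond becomes a double bond, a carbon-carbon double bond becomes a single bond and a carbon-oxygen double bond becomes a single bond.

The sorting looks at the changing bonds and at which of them share an atom, at nothing beyond in the molecule; the members hold up to 9 non-hydrogen atoms.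

Read as a whole, the reactant is a primary amide: C6 is its carbonyl carbon and O1 its carbonyl oxygen. Its other side is an alkene, C4 doubly bonded to C8, and C8 stands at the end of the chain. O1 and C8 share no bond in the reactant; three bonds lie between them. In the step a new bond forms between these two atoms, C8-O1. C8-C4 drops to a single bond, C6-C4 rises to a double bond, and C6-O1 drops to a single bond. At the saddle point the reacting atoms form a ring of four atoms. The product is a four-membered ring with O1 as its ring oxygen: C8 now bears two hydroxyl groups and two ring bonds, and C6 bears the amino group, O1 and the ring double bond to C4.

Geometries from B3LYP-D3(BJ)/def2-SVP; on them electronic energies in the gas phase, barriers from the minimum at the reactant end of the path.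

The barrier of this step: 55.3 kcal/mol at M06-2X/def2-TZVP; 52.4 kcal/mol at ωB97M-V/def2-TZVP; the move, -2.9 kcal/mol.

Over 123 steps of the class, computed alike, that change has a median of -2.5 kcal/mol; its middle eight tenths run from -3.0 kcal/mol to -2.0 kcal/mol: this step lies inside that span.

For a next step computed alike expect the barrier at ωB97M-V/def2-TZVP within 0.5 kcal/mol of its barrier at M06-2X/def2-TZVP plus the class's median: eight of ten or more of the counted steps lay inside.

Taken as it is, this step's barrier at M06-2X/def2-TZVP misses the one at ωB97M-V/def2-TZVP by 2.9 kcal/mol; adding the median gives 52.8 kcal/mol and leaves 0.4 kcal/mol: within the allowance.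

This step is itself among the 123 steps counted.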